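`Brc1ccc(C[C:6]#[CH:1])cc1.C[S:4][OH:7]`

I have to make C1-H7 and C6-S4 and break O7-H7 in `Brc1ccc(C[C:6]#[CH:1])cc1.C[S:4][OH:7]>>C[S@@:4]([C:6](Cc1ccc(Br)cc1)=[CH2:1])=[O:7]`. The step drawn here, read from left to right, is a syn addition of a sulfenic acid to an alkyne over five centres, giving the vinyl sulfoxide.

Now I read the atoms. C1 is the terminal alkyne carbon. C6 is its neighbour, and it carries the methylene group that leads to the bromophenyl ring. S4 carries a methyl group and O7, and O7 carries H7. H7 has to travel from O7 to C1, while O7 stays on S4. C1-C6 is drawn triple on the left and double on the right, and S4-O7 goes from single to double. That settles the atoms in play: C1, C6, S4, O7 and H7.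

What is open? How high is the saddle point on the way to the product? How does that height read in each kind of energy? Where does the step end?

I fix my convention now: the level here is ωB97M-V/def2-TZVP//B3LYP-D3(BJ)/def2-SVP in the gas phase and the kind of energy electronic energy, save where another is named; a barrier is measured from the separated molecules. I start from the bare electronic energy, with a barrier of 10.0 kcal/mol above the separated molecules, in electronic energy at ωB97M-V/def2-TZVP//B3LYP-D3(BJ)/def2-SVP in the gas phase.

I take the kinds of energy one at a time. Zero-point energy comes next, and I write down a barrier of 8.8 kcal/mol above the separated molecules, in electronic energy with zero-point energy at ωB97M-V/def2-TZVP//B3LYP-D3(BJ)/def2-SVP in the gas phase.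

Enthalpy is my next stop. The enthalpy of activation is the heat content of the saddle point minus that of the separated molecules, with the vibrational and thermal terms included. For this step I note a barrier of 7.9 kcal/mol above the separated molecules, in enthalpy at ωB97M-V/def2-TZVP//B3LYP-D3(BJ)/def2-SVP in the gas phase.

Now I go to free energy, and I note a barrier of 22.9 kcal/mol above the separated molecules, in free energy (harmonic, 1 atm) at ωB97M-V/def2-TZVP//B3LYP-D3(BJ)/def2-SVP in the gas phase. I change the treatment of the low modes and get a barrier of 22.8 kcal/mol above the separated molecules, in free energy (low modes after Grimme, 1 atm) at ωB97M-V/def2-TZVP//B3LYP-D3(BJ)/def2-SVP in the gas phase.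

The standard state is my last switch. I go back to the harmonic treatment and get a barrier of 21.0 kcal/mol above the separated molecules, in free energy (harmonic, 1 M) at ωB97M-V/def2-TZVP//B3LYP-D3(BJ)/def2-SVP in the gas phase. I put the Grimme treatment back in and reach a barrier of 20.9 kcal/mol above the separated molecules, in free energy (low modes after Grimme, 1 M) at ωB97M-V/def2-TZVP//B3LYP-D3(BJ)/def2-SVP in the gas phase.

That leaves the end of the path. I find a reaction energy between the minima at the two ends of the path, in electronic energy at ωB97M-V/def2-TZVP//B3LYP-D3(BJ)/def2-SVP in the gas phase that comes to -23.5 kcal/mol. I also find a reaction energy between the minima at the two ends of the path, in electronic energy at B3LYP-D3(BJ)/def2-SVP in the gas phase that comes to -16.7 kcal/mol.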